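Which bonds have to be made and which broken in this step, `C[CH2:8][OH:5].C[C@@H](c1c(F)c(F)c(F)c(F)c1F)[CH:7]=[O:6]>>C[CH:8]=[O:5].C[C@@H](c1c(F)c(F)c(F)c(F)c1F)[CH2:7][OH:6]`? Read the labels with me. H8-C7 forms and H5-O6 forms; H8-C8 breaks and O5-H5 breaks. That gives you four bonds to watch, two new and two lost. Where do the two hydrogens go, then? On the left, C8 of the alcohol carries H8 and O5 carries H5; on the right, you find the former H8 on C7 and the former H5 on O6. And the carbon-oxygen bonds? C8-O5 rises to a double bond, and C7-O6 drops to a single bond. Look also at what stays put: the carbon next to C7, with its methyl group and its pentafluorophenyl ring, is drawn alike on both sides. The step drawn here, read from left to right, is an uncatalysed transfer of two hydrogens from an alcohol to a carbonyl group.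

Now you need a saddle point between those two sides. It was located, and the minima on both sides were optimised, at B3LYP-D3(BJ)/def2-SVP, and every other level you meet today is a single point on those same geometries. Two questions stay open. What does going to another level do to the barrier? And how high is the barrier at each level? One convention before any figure: energies are given in electronic energy at B3LYP-D3(BJ)/def2-SVP in the gas phase and a barrier is counted from the separated molecules, unless something else is named.

Take the shifts first, one functional after another. Begin with a level on a different basis set: from B3LYP-D3(BJ)/def2-SVP to B3LYP/6-31G(d)//B3LYP-D3(BJ)/def2-SVP the barrier, counted from the separated molecules, rises by 8.3 kcal/mol (this shift includes the effect of dropping the dispersion correction); both barriers are in electronic energy in the gas phase. Now keep that basis set and change the functional: from B3LYP-D3(BJ)/def2-SVP to M06-2X/6-31G(d)//B3LYP-D3(BJ)/def2-SVP the barrier, counted from the separated molecules, rises by 6.6 kcal/mol; both barriers are in electronic energy in the gas phase. Next, return to the basis set of the geometry's own level, with another functional: from B3LYP-D3(BJ)/def2-SVP to PBE0-D3(BJ)/def2-SVP//B3LYP-D3(BJ)/def2-SVP the barrier, counted from the separated molecules, falls by 2.1 kcal/mol; both barriers are in electronic energy in the gas phase. The remaining pair shares one functional across two basis sets. Here is the first of them: from B3LYP-D3(BJ)/def2-SVP to ωB97X-D/6-311+G(d,p)//B3LYP-D3(BJ)/def2-SVP the barrier, counted from the separated molecules, rises by 6.7 kcal/mol; both barriers are in electronic energy in the gas phase. And here is the second: from B3LYP-D3(BJ)/def2-SVP to ωB97X-D/def2-TZVP//B3LYP-D3(BJ)/def2-SVP the barrier, counted from the separated molecules, rises by 6.7 kcal/mol; both barriers are in electronic energy in the gas phase.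

And the heights themselves? Taking the levels in the same order, with the geometry's own at the head, one set of structures, the saddle point and the minima on both sides as optimised at B3LYP-D3(BJ)/def2-SVP, gives a barrier in electronic energy above the separated molecules in the gas phase of 20.2 kcal/mol at B3LYP-D3(BJ)/def2-SVP, 28.5 kcal/mol at B3LYP/6-31G(d), 26.8 kcal/mol at M06-2X/6-31G(d), 18.1 kcal/mol at PBE0-D3(BJ)/def2-SVP, 26.9 kcal/mol at ωB97X-D/6-311+G(d,p) and 26.9 kcal/mol at ωB97X-D/def2-TZVP.

What about the two sides of the equation? Count the groups: each side holds one alcohol and one aldehyde. How do the two sides compare in energy, then? The calculation begins with a reaction energy that comes to -1.3 kcal/mol in electronic energy between the separate, relaxed molecules of the two sides at B3LYP-D3(BJ)/def2-SVP in the gas phase. Beside it stands a reaction energy that comes to -0.6 kcal/mol in electronic energy between the separate, relaxed molecules of the two sides at B3LYP/6-31G(d)//B3LYP-D3(BJ)/def2-SVP in the gas phase. Then comes a reaction energy that comes to -1.1 kcal/mol in electronic energy between the separate, relaxed molecules of the two sides at M06-2X/6-31G(d)//B3LYP-D3(BJ)/def2-SVP in the gas phase. After that you have a reaction energy that comes to -1.3 kcal/mol in electronic energy between the separate, relaxed molecules of the two sides at PBE0-D3(BJ)/def2-SVP//B3LYP-D3(BJ)/def2-SVP in the gas phase. The pair that shares one functional closes the sequence, with a reaction energy that comes to -2.1 kcal/mol in electronic energy between the separate, relaxed molecules of the two sides at ωB97X-D/6-311+G(d,p)//B3LYP-D3(BJ)/def2-SVP in the gas phase and a reaction energy that comes to -1.8 kcal/mol in electronic energy between the separate, relaxed molecules of the two sides at ωB97X-D/def2-TZVP//B3LYP-D3(BJ)/def2-SVP in the gas phase.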